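Student: How does `COC(=O)O[C:6]1=[CH:8][CH2:9][N:4]=[N:3][CH2:5]1` lose its dinitrogen, and how high is the climb on the way?

Tutor: Let us start with what the drawing gives, before any energy comes in. A carbonate group hangs through an oxygen atom on C6, and C6 also carries the ring double bond to C8. C8 bears a hydrogen and no other group. Next to C6 sits C5, a methylene group bonded to N3. Next to C8 sits C9, also a methylene group, and it is bonded to N4. N3 and N4 are joined by a double bond. The ring has six atoms.

Now compare that with the products, the diene `[CH2:9]=[CH:8][C:6](=[CH2:5])OC(=O)OC` and the small molecule `[N:4]#[N:3]`. Two bonds break, C5-N3 and C9-N4. C6-C5 rises to a double bond, and so does C9-C8, while C8-C6 drops to a single bond. The nitrogen-nitrogen bond ends up as a triple bond. The carbonate group stays on C6 throughout.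

A forecaster working from the structures alone expected a single transition state with no intermediate. It reasoned that two sigma bonds would stretch while the pi system reorganised. The forecaster argued that the oxygen on C6 could donate into the developing pi system as C5-N3 stretched. It expected no such help on the side of C9, but it probably had the sides reversed, since the oxygen's donation runs through the C6-C8 double bond towards C9-N4 rather than C5-N3. On the forecaster's premise, C5-N3 should lengthen first, with C9-N4 lagging behind it. The forecaster expected the loss of dinitrogen to be strongly downhill, so the saddle should sit early along the path. It assumed that the oxygen would trim the barrier of the bare ring somewhat.

With those expectations on the table, we can walk along the computed path. Two conventions come with its numbers. Barriers are counted from the minimum at the reactant end of the path; unless something else is named they are given in electronic energy, in the gas phase, at B3LYP-D3(BJ)/def2-SVP. The charges are IAO charges and the bond orders are of Wiberg's kind, in the IAO basis.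

Keep your eye on the two carbon-nitrogen bonds as the energy climbs. At 25% of the stretch of the path in which the bonds change the electronic energy at B3LYP-D3(BJ)/def2-SVP in the gas phase is 9.8 kcal/mol above the minimum at the reactant end of the path, with C9-N4 at 1.79 Å (bond order 0.65), C5-N3 at 1.80 Å (0.64).

How high is the top of the climb? The saddle point stands at a barrier of 10.1 kcal/mol in electronic energy above the minimum at the reactant end of the path at B3LYP-D3(BJ)/def2-SVP in the gas phase. The same saddle point carries a barrier of 13.0 kcal/mol in electronic energy above the minimum at the reactant end of the path at ωB97M-V/def2-TZVP//B3LYP-D3(BJ)/def2-SVP in the gas phase. The blind forecast of 27.0 kcal/mol for the barrier in electronic energy above the minimum at the reactant end of the path at B3LYP-D3(BJ)/def2-SVP in the gas phase lies 16.9 kcal/mol over the calculated value.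

Where on the path does the saddle stand? The transition state comes at 29% of the stretch of the path in which the bonds change. The blind forecast that the transition state would be early holds: judged by how far the bond changes have come, the transition state is early.

Now look at the two breaking bonds at the saddle itself. At the transition state, C5-N3 and C9-N4 are about equally far along.

Past the saddle, stay with the same pair of bonds on the way down. At 49% of the stretch of the path in which the bonds change the electronic energy at B3LYP-D3(BJ)/def2-SVP in the gas phase is 3.7 kcal/mol above the minimum at the reactant end of the path, with C9-N4 at 2.04 Å (bond order 0.31), C5-N3 at 2.04 Å (0.31).

The next thing to ask is where each of the two bonds gets through its change. C9-N4 reaches half of its change at 36% of the stretch of the path in which the bonds change, and C5-N3 reaches half of its change at 36% of that stretch. The sequence of the two bond breakings can now be settled. The blind forecast that C5-N3 would change before C9-N4 along the path does not hold: along the path C9-N4 and C5-N3 change together.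

One question remains, the shape of the whole path. The forecast that the path would run in one stage holds: the path runs in one stage.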